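What could a forecaster see of this step, and what not? The structures, the bonds that change, the level and the medium lay open to it; no number of the calculation did. The reactant is `C=[CH:7][O:8][C:4](=C)[CH:3]([NH2:6])O`. O8 links the vinyl carbon C7 to C4, C4 is joined to C3, and C3 carries a hydroxyl group and the amino nitrogen N6 with its hydrogen H6. Three products leave: `[H]/[N:6]=[CH:3]\O`, `C=[C:4]=[O:8]` and `C=[CH2:7]`. One bond forms, C7-H6, while three break: N6-H6, C3-C4 and C7-O8. C3-N6 rises to a double bond, and C4-O8 rises to a double bond. Counted around, H6, N6, C3, C4, O8 and C7 make a ring of six atoms. Three things have to be known: the height of the climb, the lengths of the breaking bonds, and where the saddle point sits.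

The forecaster reasoned that several strong bonds would weaken at once and that the compensating pi bonds would be only partly formed at the saddle point. It thought the hydroxyl on C3 would stabilise the developing imine character and lower the cost. From these considerations the forecaster inferred one figure for the barrier. The forecaster expected C3-C4 to be the most advanced breaking bond at the saddle point, with the hydroxyl and amino groups on C3 aiding its cleavage. The forecaster argued that C7-O8 should lag slightly because oxygen would retain partial bonding until the hydrogen had largely arrived at C7. The forecaster judged bond breaking and bond forming to be balanced, so the transition state should sit roughly midway between reactant and products.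

How high is the climb? A height needs a stated convention: unless something else is named, an energy here is an electronic energy at ωB97M-V/def2-TZVP on geometries from B3LYP-D3(BJ)/def2-SVP in the gas phase, and a barrier is counted from the minimum at the reactant end of the path. The calculation arrives at a barrier of 98.2 kcal/mol in electronic energy above the minimum at the reactant end of the path at ωB97M-V/def2-TZVP//B3LYP-D3(BJ)/def2-SVP in the gas phase. The blind forecast of 47.0 kcal/mol for the barrier in electronic energy above the minimum at the reactant end of the path at ωB97M-V/def2-TZVP//B3LYP-D3(BJ)/def2-SVP in the gas phase lies 51.2 kcal/mol under the calculated value. The balance of the whole step is also worth knowing, and here the computed figure is a reaction energy in electronic energy between the minima at the two ends of the path at ωB97M-V/def2-TZVP//B3LYP-D3(BJ)/def2-SVP in the gas phase that comes to 10.1 kcal/mol.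

How far has the carbon-carbon bond stretched? The optimised structures give a C3-C4 distance of 1.53 Å at the reactant end of the path and a C3-C4 distance of 1.78 Å at the transition state. The forecast of 2.12 Å for C3-C4 is 0.34 Å longer than the calculated value.

And the carbon-oxygen bond? Here the same two structures hold a C7-O8 distance of 1.37 Å at the reactant end of the path and a C7-O8 distance of 2.12 Å at the transition state. The forecast of 1.92 Å for C7-O8 is 0.20 Å shorter than the calculated value.

The travelling hydrogen needs its own check. Its bond to N6 shows an N6-H6 distance of 1.02 Å at the reactant end of the path and an N6-H6 distance of 1.30 Å at the transition state. Its new partner C7 shows a C7-H6 distance of 1.27 Å and a C7-H6 distance of 1.09 Å at the product end of the path.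

Lengths leave open how much of each bond remains, and that takes a further convention: the charges are IAO charges and the bond orders are of Wiberg's kind, in the IAO basis, at B3LYP-D3(BJ)/def2-SVP. The three bonds that break stand at a bond order of 0.41 for N6-H6 at the transition state, a bond order of 0.60 for C3-C4 and a bond order of 0.27 for C7-O8. The new bond shows a bond order of 0.52 for C7-H6. Two other bonds stand at a bond order of 1.30 for C3-N6 and a bond order of 1.56 for C4-O8.

What happens to the charge on the two atoms that pass the hydrogen along? The calculation places -0.53 e on N6 at the reactant end of the path and -0.39 e on N6 at the transition state. At the receiving end stand 0.05 e on C7 at the reactant end of the path and -0.13 e on C7 at the transition state.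

How far has each bond come? C7-H6 has covered 54% of the way to its product bond order, and N6-H6 has covered 56% of the way to its product bond order. C3-C4 has covered 37% of the way to its product bond order, and C7-O8 has covered 74% of the way to its product bond order. How do the two bonds between heavy atoms stand against each other? Along the path C3-C4 lags behind C7-O8. The forecast that C3-C4 would be the most advanced breaking bond, with C7-O8 lagging slightly, does not hold. And how many stages are there? The path runs in one stage. Where, then, does the saddle point sit? The four forming and breaking bonds have made 55% of their change in bond order on average at the transition state, and the blind forecast that the transition state would be central holds: the saddle point is central.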